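`C/[N+:1]([O-:7])=[CH:3]/c1ccc(Cl)cc1.C[C:5]#[C:6]CC#N`

The question: what does exchanging the cyanomethyl group on C6 of the alkyne for a difluoromethyl group do to the barrier of this nitrone-alkyne cycloaddition, and to the transition state?

The cyanomethyl member, as drawn, is `C/[N+:1]([O-:7])=[CH:3]/c1ccc(Cl)cc1.C[C:5]#[C:6]CC#N>>C[N:1]1[O:7][C:6](CC#N)=[C:5](C)[C@H:3]1c1ccc(Cl)cc1`. The nitrone `C/[N+:1]([O-:7])=[CH:3]/c1ccc(Cl)cc1` carries a methyl group and the oxygen O7 on N1, and a chlorophenyl group on C3. The alkyne `C[C:5]#[C:6]CC#N` has a methyl group on C5 and the cyanomethyl group on C6. Its partner in the other member, `C[C:5]#[C:6]C(F)F`, has the difluoromethyl group on C6. The new bonds are C3-C5 and O7-C6, and a ring of five atoms closes. C3-N1 drops to a single bond, and C5-C6 drops from a triple to a double bond. The group that varies therefore stands on an atom that gains a bond, and C5, the atom beside it, gains the other new bond. In the cyanomethyl group a methylene carbon stands between C6 and the cyano group. In the difluoromethyl group both fluorines sit on the carbon bonded to C6.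

The forecaster reasoned that the height of the alkyne's empty orbital would govern the reaction, and that any withdrawing group on the alkyne would lower the barrier. It reasoned that both groups would withdraw, but that the methylene spacer would attenuate the pull of the cyano group. The forecaster thought that the two fluorines would pull more directly at C6. The forecaster expected the difluoromethyl alkyne to be the slightly stronger acceptor and to have the lower barrier.

Unless the sentence names something else, read every energy as electronic energy at ωB97M-V/def2-TZVP on geometries from B3LYP-D3(BJ)/def2-SVP in the gas phase and every barrier as measured from the complex of the two partners. Concerning the order of the two members, the blind forecast that the difluoromethyl member would have the lower barrier holds: the barrier in electronic energy above the complex of the two partners at ωB97M-V/def2-TZVP//B3LYP-D3(BJ)/def2-SVP in the gas phase for the cyanomethyl member, 25.7 kcal/mol, is higher than that for the difluoromethyl member, 22.7 kcal/mol. The blind forecast of 1.2 kcal/mol for the gap by which the difluoromethyl member would lie below the other, both barriers taken in electronic energy above the complex of the two partners at ωB97M-V/def2-TZVP//B3LYP-D3(BJ)/def2-SVP in the gas phase, came out 1.8 kcal/mol too small, which counts as a hit. In the calculation, the barrier in electronic energy above the complex of the two partners at ωB97M-V/def2-TZVP//B3LYP-D3(BJ)/def2-SVP in the gas phase of the cyanomethyl member lies 3.0 kcal/mol above that of the difluoromethyl member.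

Now the transition states. Bond orders are Wiberg bond orders in the IAO basis and charges are IAO charges, at B3LYP-D3(BJ)/def2-SVP. At each transition state the reacting atoms form a ring of five atoms. The next bonds to ask about are O7-C6, at the carbon that bears the group, and then C3-C5. Bond by bond, O7-C6 and C3-C5 are about equally far along at the transition state of the cyanomethyl member. The two members are about the same in the share of its change in bond order that C3-C5 has made, the share of its change in bond order that O7-C6 has made, the charge on C3 and the charge on O7, all at the transition state. The transition state is early in both members.

The alkyne carbons remain. Where the group stands, the charge on C6 at the transition state of the difluoromethyl member, -0.04 e, is more negative than that at the transition state of the cyanomethyl member, 0.00 e. At the other alkyne carbon, the charge on C5 at the transition state of the cyanomethyl member, -0.08 e, is more negative than that at the transition state of the difluoromethyl member, -0.05 e.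

As for where the step ends, the reaction energy in electronic energy between the minima at the two ends of the path at ωB97M-V/def2-TZVP//B3LYP-D3(BJ)/def2-SVP in the gas phase for the cyanomethyl member, -36.4 kcal/mol, is higher than that for the difluoromethyl member, -37.7 kcal/mol.

The geometry's own level gives a 24.6 kcal/mol barrier in electronic energy above the complex of the two partners at B3LYP-D3(BJ)/def2-SVP in the gas phase for the cyanomethyl member. Its counterpart is a 22.5 kcal/mol barrier in electronic energy above the complex of the two partners at B3LYP-D3(BJ)/def2-SVP in the gas phase for the difluoromethyl member.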